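`CC[CH:4]=[C:6]=O.ClC=[C:7]=[O:8]`

Notes to self on this ketene pair. An ethyl group sits on C4, the terminal carbon of the first cumulene, and C6 is that cumulene's central carbon. A chlorine sits on the carbon next to C7, the central carbon of the second cumulene, and O8 is the oxygen on C7. The step as drawn: `CC[CH:4]=[C:6]=O.ClC=[C:7]=[O:8]>>CC[C@H:4]1[C:6](=O)[O:8]/[C:7]1=C\Cl`. As drawn, from left to right, this step is a [2+2] cycloaddition of two ketenes to a 4-alkylidene beta-lactone (the diketene type). C4-C7 forms, joining the ethyl-bearing end of one partner to the central carbon of the other. C6-O8 forms as well, and this new bond closes the ring. C4-C6 drops to a single bond, and C7-O8 drops to a single bond. The drawn product has a four-membered ring with an exocyclic double bond that bears the chlorine.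

How high should the barrier be? The forecaster reasoned that the ethyl group would make C4 a better donor and the chlorine would make C7 a better acceptor. That match should lower the barrier against the unsubstituted ketene pair. The forecaster expected the ethyl group to take back some of that gain. For the reaction energy, the forecaster reasoned that cumulene double bonds would be traded for new sigma bonds to carbon and oxygen. The forecaster thought the four-membered ring and the substituents would take back part of the energy gained.

Time for energies. Unless something else is named, an energy here is an electronic energy at ωB97M-V/def2-TZVP on geometries from B3LYP-D3(BJ)/def2-SVP in the gas phase, and a barrier is counted from the separated molecules. The calculation finds an 11.1 kcal/mol barrier in electronic energy above the separated molecules at ωB97M-V/def2-TZVP//B3LYP-D3(BJ)/def2-SVP in the gas phase. Concerning the barrier, the blind forecast of 24.0 kcal/mol for the barrier in electronic energy above the separated molecules at ωB97M-V/def2-TZVP//B3LYP-D3(BJ)/def2-SVP in the gas phase was 12.9 kcal/mol too high.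

Where does the count start? The reactant end of the path is a minimum of its own, and from there the saddle point stands at a 13.9 kcal/mol barrier in electronic energy above the complex of the two partners at ωB97M-V/def2-TZVP//B3LYP-D3(BJ)/def2-SVP in the gas phase. On the gap between the two zeros, counted from the complex of the two partners the barrier in electronic energy at B3LYP-D3(BJ)/def2-SVP in the gas phase is 4.0 kcal/mol higher than counted from the separated molecules. Keep basis-set superposition in mind: with a double-zeta basis, partners that sit close use each other's basis functions, so the complex and the saddle point both come out a few kcal/mol too low relative to the separated molecules.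

Now the level of theory. With the saddle point and the minima on both sides kept as optimised at B3LYP-D3(BJ)/def2-SVP, the barrier in electronic energy above the separated molecules in the gas phase comes to 10.6 kcal/mol at B3LYP-D3(BJ)/def2-SVP, 7.0 kcal/mol at PBE0-D3(BJ)/def2-TZVP, 10.7 kcal/mol at ωB97X-D/6-311+G(d,p), 11.7 kcal/mol at ωB97X-D/def2-SVP and 11.1 kcal/mol at ωB97M-V/def2-TZVP. Taking the shifts one at a time, set against B3LYP-D3(BJ)/def2-SVP, PBE0-D3(BJ)/def2-TZVP//B3LYP-D3(BJ)/def2-SVP lowers the barrier, counted from the separated molecules, by 3.7 kcal/mol, both in electronic energy in the gas phase. Next, set against B3LYP-D3(BJ)/def2-SVP, ωB97X-D/def2-SVP//B3LYP-D3(BJ)/def2-SVP raises the barrier, counted from the separated molecules, by 1.1 kcal/mol, both in electronic energy in the gas phase. Then, set against B3LYP-D3(BJ)/def2-SVP, ωB97X-D/6-311+G(d,p)//B3LYP-D3(BJ)/def2-SVP moves the barrier, counted from the separated molecules, by 0.1 kcal/mol, which counts as about the same, both in electronic energy in the gas phase.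

Finally, where the step leads. The path ends with a reaction energy in electronic energy between the minima at the two ends of the path at ωB97M-V/def2-TZVP//B3LYP-D3(BJ)/def2-SVP in the gas phase that comes to -33.6 kcal/mol. The geometry's own functional gives a reaction energy in electronic energy between the minima at the two ends of the path at B3LYP-D3(BJ)/def2-SVP in the gas phase that comes to -32.1 kcal/mol. The separated molecules give a reaction energy in electronic energy between the separate, relaxed molecules of the two sides at ωB97M-V/def2-TZVP//B3LYP-D3(BJ)/def2-SVP in the gas phase that comes to -36.8 kcal/mol. The blind forecast of -22.0 kcal/mol for the reaction energy in electronic energy between the separate, relaxed molecules of the two sides at ωB97M-V/def2-TZVP//B3LYP-D3(BJ)/def2-SVP in the gas phase was 14.8 kcal/mol too high.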